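The forecaster could see the structures, the bonds that change and the question put to it. It could see no number of the calculation. The step as drawn is `C[C:7](=O)[O:2]/[CH:6]=[CH:5]\[CH:8]=[N:9]\c1ccncc1>>C[C:7](=O)[N:9](c1ccncc1)/[CH:8]=[CH:5]\[CH:6]=[O:2]`.

The step drawn here, read from left to right, is a 1,5-shift of an acyl group from oxygen to nitrogen.

What do the structures show? In the reactant C7, the carbonyl carbon of the acetyl group, is bonded to O2. O2 stands at one end of a chain that runs through C6, C5 and C8 to N9, and N9 also bears the pyridine ring. N9-C7 forms and O2-C7 breaks. In the drawing N9-C8 and C5-C6 drop to single bonds, while C8-C5 and C6-O2 rise to double bonds.

What should the climb cost? The forecaster reasoned that the price would be a partial loss of conjugation at the carbonyl group. It also expected a modest nucleophile in the conjugated imine nitrogen.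

What should the two bonds at C7 look like at the saddle point? The forecaster expected N9-C7 to be somewhat longer than O2-C7, since nitrogen should be the stronger donor. It reasoned that the bond to oxygen would be only partly broken when the new bond was well under way.

And the look of the transition state? The forecaster reasoned that a downhill step would pull the saddle point toward the reactant. It argued that the bond reorganisation needed would count against that pull. It concluded that the transition state would be central.

How high is the climb in the calculation? Energies are given in electronic energy at ωB97M-V/def2-TZVP//B3LYP-D3(BJ)/def2-SVP in the gas phase, unless something else is named, and a barrier is counted from the reactant at its lowest located minimum. The step as a whole comes with a 0.8 kcal/mol reaction energy in electronic energy between the separate, relaxed molecules of the two sides at ωB97M-V/def2-TZVP//B3LYP-D3(BJ)/def2-SVP in the gas phase. For the climb itself the calculation gives a barrier in electronic energy above the reactant at its lowest located minimum at ωB97M-V/def2-TZVP//B3LYP-D3(BJ)/def2-SVP in the gas phase that comes to 16.9 kcal/mol. The blind forecast of 25.0 kcal/mol for the barrier in electronic energy above the reactant at its lowest located minimum at ωB97M-V/def2-TZVP//B3LYP-D3(BJ)/def2-SVP in the gas phase lies 8.1 kcal/mol over the calculated value.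

Where do the two bonds stand at the saddle point? The optimised structure has a single imaginary frequency of 349i cm-1. Of the stretching of the two forming and breaking bonds in the imaginary mode, N9-C7 makes up 61%, and of the stretching of the two forming and breaking bonds in the imaginary mode, O2-C7 makes up 39%. On the nitrogen side the product has N9-C7 measuring 1.45 Å at the product end of the path, and the saddle point has N9-C7 measuring 1.85 Å at the transition state. The forecast of 1.95 Å for N9-C7 is 0.10 Å longer than the calculated value and counts as a hit. On the oxygen side the reactant has O2-C7 measuring 1.39 Å at the reactant end of the path, and the saddle point has O2-C7 measuring 1.63 Å at the transition state. The forecast of 1.80 Å for O2-C7 is 0.17 Å longer than the calculated value.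

What happens to the charge on the three atoms of the transfer? Bond orders are Wiberg bond orders in the IAO basis and charges are IAO charges, at B3LYP-D3(BJ)/def2-SVP. For the incoming atom the path has -0.27 e on N9 at the reactant end of the path and -0.19 e on N9 at the transition state. For the outgoing atom it has -0.32 e on O2 at the reactant end of the path and -0.35 e on O2 at the transition state. The acyl carbon between them carries 0.54 e on C7 at the reactant end of the path and 0.51 e on C7 at the transition state.

How far have the bonds come at the saddle point? Around the acyl carbon the structure has N9-C7 with a bond order of 0.47 and O2-C7 with a bond order of 0.59. Along the chain it has C8-C5 with a bond order of 1.29 and C5-C6 with a bond order of 1.48. The two bonds at the ends of the chain show C6-O2 with a bond order of 1.33 and N9-C8 with a bond order of 1.56. N9-C7 stands at 48% of its change in bond order, and O2-C7 stands at 39% of its change in bond order. On average the two forming and breaking bonds stand at 43% of their change in bond order. The blind forecast that the transition state would be central holds: this is a central transition state.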